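In `CC[N+:1](=[CH2:3])[O-:2].C[C:9](C)=[CH:6]C(F)(F)F>>CC[N:1]1[CH2:3][C@H:6](C(F)(F)F)[C:9](C)(C)[O:2]1`, N1 of `[CH2:3]=[N+:1]([O-:2])CC` carries an ethyl group and a formal positive charge, O2 carries a formal negative charge, and C3 is a methylene end with only hydrogen on it. In `C[C:9](C)=[CH:6]C(F)(F)F`, the alkene carbon C9 bears two methyl groups, while its neighbour C6 bears one hydrogen and the trifluoromethyl group. As drawn, C3 is joined to C6, the carbon with the trifluoromethyl group, and O2 is joined to C9, the carbon with the two methyl groups. Two bonds form, C3-C6 and O2-C9. The double bond C3-N1 drops to a single bond, and so does C6-C9. The product `CC[N:1]1[CH2:3][C@H:6](C(F)(F)F)[C:9](C)(C)[O:2]1` is a five-membered ring of N1, C3, C6, C9 and O2, and it has no formal charges.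

The step drawn here, read from left to right, is a 1,3-dipolar cycloaddition of a nitrone to an alkene.

The saddle point and the minima on both sides were optimised at B3LYP-D3(BJ)/def2-SVP in the gas phase, and each other level here is a single point on those geometries. The saddle point is exo, and there the reacting atoms form a ring of five atoms. How high is the barrier at the level of the geometries? What do the other levels give on the same structures, and how far does each stand from that first value?

Energies are given in electronic energy at B3LYP-D3(BJ)/def2-SVP in the gas phase and a barrier is counted from the separated molecules, unless something else is named. On the optimised structures, the step comes with a 4.8 kcal/mol barrier in electronic energy above the separated molecules at B3LYP-D3(BJ)/def2-SVP in the gas phase. The single point that keeps the functional of the geometry's level and replaces its basis set yields a 5.0 kcal/mol barrier in electronic energy above the separated molecules at B3LYP-D3(BJ)/6-31G(d)//B3LYP-D3(BJ)/def2-SVP in the gas phase. The single point that keeps the basis set and replaces the functional yields a 7.1 kcal/mol barrier in electronic energy above the separated molecules at ωB97X-D/def2-SVP//B3LYP-D3(BJ)/def2-SVP in the gas phase.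

Now the reaction energies, with the levels in the same order. The closed ring stands at a -33.8 kcal/mol reaction energy in electronic energy between the separate, relaxed molecules of the two sides at B3LYP-D3(BJ)/def2-SVP in the gas phase. The single point with the other basis set gives a -34.9 kcal/mol reaction energy in electronic energy between the separate, relaxed molecules of the two sides at B3LYP-D3(BJ)/6-31G(d)//B3LYP-D3(BJ)/def2-SVP in the gas phase. The single point with the other functional gives a -40.6 kcal/mol reaction energy in electronic energy between the separate, relaxed molecules of the two sides at ωB97X-D/def2-SVP//B3LYP-D3(BJ)/def2-SVP in the gas phase.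

How far does each single point stand from the barrier at the geometry's own level? Taking the basis set first, with B3LYP-D3(BJ)/def2-SVP as the reference, B3LYP-D3(BJ)/6-31G(d)//B3LYP-D3(BJ)/def2-SVP moves the barrier, counted from the separated molecules, by no more than 0.2 kcal/mol, in electronic energy in the gas phase: the two values count as about the same. For the other functional, with B3LYP-D3(BJ)/def2-SVP as the reference, ωB97X-D/def2-SVP//B3LYP-D3(BJ)/def2-SVP gives a barrier, counted from the separated molecules, that is 2.3 kcal/mol higher, in electronic energy in the gas phase.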